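Look at the two starting molecules with me. The hydrogen member is `O=[C:1]=[C:7](O)[CH2:8][CH:3]=O`, the methyl member `C[CH:8]([CH:3]=O)[C:7](O)=[C:1]=O`. In each, C1 is the ketene carbon, doubly bonded to C7, and C7 bears a hydroxyl group. C7 is joined to C8, and C8 holds the formyl carbon C3. What has to happen? C1-C3 forms and C3-C8 breaks, while C7-C8 rises to a double bond and C1-C7 drops to a single bond. The hydrogen member ends as `C=C(O)C(=O)C=O`, the methyl member as `C/C=C(/O)C(=O)C=O`. The reacting atoms form a ring of four atoms at the transition state.

Where does the one change sit? On C8 itself, an atom that gives up a bond: a hydrogen there in one member, a methyl group in the other.

What would you say from the structures alone? The forecaster reasoned that C8 would become electron-deficient as the formyl carbon leaves. It expected a methyl group to feed electron density into that carbon. The forecaster thought that the alkene of the product would be better substituted and more stable with the methyl group. It also expected the bond being given up to be somewhat weaker at a secondary carbon. Against this, the forecaster thought that the methyl group would sit close to the migrating formyl group and to the hydroxyl group. It expected the helpful effects to outweigh that by a small margin, and the methyl member would then have the lower barrier.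

A word on conventions: what follows is electronic energy at ωB97M-V/def2-TZVP on geometries from B3LYP-D3(BJ)/def2-SVP in the gas phase wherever nothing else is named, with each barrier counted from the minimum at the reactant end of the path. On the ranking of the two, the blind forecast that the methyl member would have the lower barrier holds: the barrier in electronic energy above the minimum at the reactant end of the path at ωB97M-V/def2-TZVP//B3LYP-D3(BJ)/def2-SVP in the gas phase for the hydrogen member, 55.2 kcal/mol, is higher than that for the methyl member, 53.1 kcal/mol. The blind forecast of 2.0 kcal/mol for the gap by which the methyl member would lie below the other, both barriers taken in electronic energy above the minimum at the reactant end of the path at ωB97M-V/def2-TZVP//B3LYP-D3(BJ)/def2-SVP in the gas phase, came out 0.1 kcal/mol too small, which counts as a hit. Stated from one member to the other, the barrier in electronic energy above the minimum at the reactant end of the path at ωB97M-V/def2-TZVP//B3LYP-D3(BJ)/def2-SVP in the gas phase of the methyl member lies 2.1 kcal/mol below that of the hydrogen member.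

Now to the transition states. The group stands on C8. The bond to ask about at once is the one from C8 to the formyl carbon: C3-C8 at the transition state of the hydrogen member, 1.81 Å, and C8-C3 at the transition state of the methyl member, 1.81 Å, are about the same. And the new bond to the ketene carbon? There C1-C3 at the transition state of the hydrogen member, 1.72 Å, and C3-C1 at the transition state of the methyl member, 1.75 Å, are about the same.

How far have these bonds come? Note that the bond orders are of Wiberg's kind, in the IAO basis, at B3LYP-D3(BJ)/def2-SVP. By that count, at the transition state of the hydrogen member, C1-C3 is further along than C3-C8, and at the transition state of the methyl member, C3-C1 is further along than C8-C3. Averaged over the pair of bonds, the mean share of their change in bond order that the two forming and breaking bonds have made at the transition state of the hydrogen member, 52%, and that at the transition state of the methyl member, 51%, are about the same. As for evenness, the synchronicity at the transition state of the hydrogen member, 0.70, and that at the transition state of the methyl member, 0.74, are about the same. The calculation adds that the transition state is central in both members.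

Where does each step end? Here the reaction energy in electronic energy between the minima at the two ends of the path at ωB97M-V/def2-TZVP//B3LYP-D3(BJ)/def2-SVP in the gas phase for the hydrogen member, -10.2 kcal/mol, is lower than that for the methyl member, -6.4 kcal/mol. At this level and between these minima, the forecaster's expectation of a more stable product with the methyl group does not hold.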